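A: On seeing `O[C@@H]1[C@@H]2[O:2][C@@H:6]2[CH2:9]1` go to `O[C@H]([C@@H]1[O+:2]=[C-:6]1)[CH3:9]`, the forecaster thought of a carbene insertion into a carbon-hydrogen bond taken backwards.

B: Let me read the drawing before we go on. C6 is the epoxide carbon that bears H6, and it is joined to the methylene carbon C9. What has to happen?

A: C9-C6 breaks, C6-H6 breaks, and C9-H6 forms. C9 ends as a methyl group. C6 stays in the three-membered ring with O2, now bonded to two atoms only, and it is drawn with a negative formal charge next to a positive one on O2.

B: And the carbon ring that held C6 and C9 is opened, while the oxygen ring remains. What did the forecaster make of the product?

A: The forecaster mistakenly judged that nothing in the structure would stabilise the divalent carbon, which is in fact stabilised by π donation from a lone pair on O2. It reasoned that the lone pair on oxygen could help only through a bond of the small ring, and that the hydroxyl group would offer no direct help since it sits on a carbon outside that ring. The product was therefore expected to lie very high above the reactant.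

B: How did that become a barrier?

A: The forecaster assumed that the reverse insertion would run essentially without a barrier, so the forward barrier should come close to the whole reaction energy.

B: And the geometry at the saddle point?

A: The forecaster argued that so costly a step should have a transition state like the product. It pictured H6 bridging C6 and C9 in a tight arrangement of three centres. The carbon-carbon bond was expected to be greatly stretched, and the new bond to hydrogen should be largely made and close to its final length.

B: Then to the optimised structure. Where does the carbon-carbon distance start, and where does it stand at the top?

A: The computed path begins with C9-C6 measuring 1.53 Å at the reactant end of the path, and the saddle point has C9-C6 measuring 2.17 Å at the transition state. The forecast of 2.15 Å for C9-C6 was 0.02 Å too short, which counts as a hit.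

B: Now the hydrogen. What are its two distances?

A: In the optimised saddle point, C9-H6 at the transition state, 1.76 Å, is longer than C6-H6, 1.13 Å. The goal of the new bond is C9-H6 measuring 1.10 Å at the product end of the path. On the hydrogen's new contact, the blind forecast of 1.32 Å for C9-H6 at the transition state was 0.44 Å too short.

B: What moves in the imaginary mode?

A: The structure has a single imaginary frequency of 910i cm-1, and C9-H6 makes up 93% of the stretching of the three forming and breaking bonds in the imaginary mode.

B: Lengths are one measure. What do the bond orders say?

A: A convention to begin with: charges are IAO charges and bond orders are Wiberg bond orders in the IAO basis, at B3LYP-D3(BJ)/def2-SVP. By that measure C9-C6 stands at 31% of its change in bond order at the transition state, while C9-H6 stands at 13% of its change in bond order. For the old bond to hydrogen, C6-H6 stands at 16% of its change in bond order.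

B: And averaged?

A: The three forming and breaking bonds have made 20% of their change in bond order on average. The blind forecast that the transition state would be late does not hold: this is an early transition state.

B: Does the path show any pause between these changes?

A: The calculation finds that along the path the bonds change in one stage.

B: That leaves the energies. How are they counted?

A: Unless something else is named, an energy here is an electronic energy at ωB97M-V/def2-TZVP on geometries from B3LYP-D3(BJ)/def2-SVP in the gas phase, and a barrier is counted from the minimum at the reactant end of the path. The two ends of the path are separated by a reaction energy of 29.1 kcal/mol in electronic energy between the minima at the two ends of the path at ωB97M-V/def2-TZVP//B3LYP-D3(BJ)/def2-SVP in the gas phase.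

B: How high is the top?

A: The climb comes out as a barrier of 72.4 kcal/mol in electronic energy above the minimum at the reactant end of the path at ωB97M-V/def2-TZVP//B3LYP-D3(BJ)/def2-SVP in the gas phase. As to its height, the blind forecast of 88.0 kcal/mol for the barrier in electronic energy above the minimum at the reactant end of the path at ωB97M-V/def2-TZVP//B3LYP-D3(BJ)/def2-SVP in the gas phase was 15.6 kcal/mol too high. At this level the barrier lies well above the reaction energy, so the guess of an essentially barrierless reverse insertion does not hold.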